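Take the reactant end of the path, before any bond has started to change. The step as drawn is `O=[N+]([O-])c1cccc([C@H:9]2[CH:2]=[CH:8][CH2:1][CH:10]=[CH:5]2)c1>>O=[N+]([O-])c1cccc(-[c:9]2[cH:2][cH:8][cH:1][cH:10][cH:5]2)c1.[H][H]`.

As drawn, from left to right, this step is a loss of dihydrogen from a cyclohexa-1,4-diene to an arene.

What is the reacting ring? It is a six-membered ring of carbon atoms, and its atoms run C9, C2, C8, C1, C10, C5 and back to C9. C2-C8 and C10-C5 are the double bonds as drawn, while C9-C2, C9-C5, C8-C1 and C1-C10 are single. C9 and C1 are the two saturated ring atoms. They stand opposite each other, with C2 and C8 on one side of the ring and C5 and C10 on the other.

What does each of these atoms carry? C9 bears H9 and a benzene ring, joined to it by a single bond. C1 bears H1 and a second hydrogen, and no other group. C2, C8, C5 and C10 each bear one hydrogen, so the two neighbours of C9 and the two neighbours of C1 are all unsubstituted alkene carbons.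

Where does the nitro group stand? It sits on the benzene ring, at the meta position to the bond that leads to C9. Its nitrogen is bonded to no atom of the reacting ring. The one substituent on a reacting carbon is therefore the aryl group on C9.

Which bonds break and which form? Two bonds break, H9-C9 and C1-H1. One bond forms, H9-H1, between the two hydrogens that C9 and C1 give up. These leave as the molecule `[H][H]`.

What becomes of the carbon frame? No carbon-carbon bond is made or cut, and the ring stays six-membered. C9-C2, C9-C5, C8-C1 and C1-C10 gain double-bond character. C2-C8 and C10-C5, double as drawn in the reactant, end as bonds of an arene ring, with their bond order down.

What stands at the product end of the path? Beside the dihydrogen lies `O=[N+]([O-])c1cccc(-[c:9]2[cH:2][cH:8][cH:1][cH:10][cH:5]2)c1`, two benzene rings joined by the bond from C9. C9 now carries the aryl group alone, C1 keeps its second hydrogen, and the nitro group stands where it stood.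

Energies are electronic, at B3LYP-D3(BJ)/def2-SVP in the gas phase, counted from the minimum at the reactant end of the path; how far a bond has come means the share made of its change in Wiberg bond order between the path's two ends. 45.4 kcal/mol up to the saddle point, -6.1 kcal/mol from end to end of the path. At the saddle point H9-H1 measures 1.05 Å (bond order 0.41), H9-C9 measures 1.50 Å (bond order 0.46) and C1-H1 measures 1.46 Å (bond order 0.48).

At the saddle point the three forming and breaking bonds have come 46% of their way on the mean; its class, 45 steps computed alike, has a median of 47%, with eight of ten from 46% to 48%: this step lies at the lower edge of that span, within a point of its end. Of these steps the half with a reaction energy of -3.4 kcal/mol or under has its saddle points at a median of 46%, the other half at 48%: in this class the bonds have come less far at the saddle points of the more downhill steps; this step is of the more downhill half. Beside two other classes computed alike, from the most downhill on, each with its median reaction energy and the median of how far the bonds have come at its saddle points: an addition of a singlet carbene to an alkyne (a cyclopropene forms), 45 steps: -66.8 kcal/mol, 26%; a 1,3-dipolar cycloaddition of an azimine to an alkene, 45 steps: -26.9 kcal/mol, 39%; this step's class, 45 steps: -3.4 kcal/mol, 47%. Within one point of the median of this step's class: there lie eight of ten or more of its steps, and so much a next step of the class has to allow for; less far the more downhill that next step is.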